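`Cc1[c:2]([c:10](-[c:5]2[c:8](nn3[c:7]2[n:3]c(C)nc3N(CC)CC)[CH3:4])[cH:6]cc1OC)[CH3:1]`

Start at the diethylamino group at one end. Its nitrogen sits on a six-membered ring of alternating carbon and nitrogen atoms, which also holds a methyl group and N3. That ring shares C7 and a neighbouring nitrogen with a five-membered ring, and walking round the five-membered ring leads through C8 to C5. From C5 a single bond reaches C10 of a benzene ring, which also carries a methoxy group. That bond, C5-C10, is the moving part.

The motion is a rotation about the bond linking two aromatic rings, through the plane. Of the four atoms beside the axis, C7 belongs to a fused ring, C8 bears a methyl group, C2 bears a methyl group and C6 bears a hydrogen. OrbMol v2 (a neural network potential) produced the energies and structures. At the top C7 faces C6 and C8 faces C2. Only this passage was computed, not the one that brings C7 past C2.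

The forecaster saw one demanding neighbour on each side of the bond, the methyl on C8 and the methyl on C2, and judged that this flat form drove the pair almost into each other, making it the worse of the two flat arrangements. The other edge looked harmless, with H6 facing C7 and the bare N3, and perhaps faintly attractive, as that nitrogen's lone pair could accept a weak contact. The five-membered ring splayed its outer bonds wider than a six-membered ring, and the forecaster took the clash to be softer than in a doubly ortho-methylated biaryl. At the barrier the forecaster pictured the methyls bending apart in plane, the central bond stretching and the rings buckling a little, with the top falling just short of exactly flat. Conjugation between the electron-rich bicycle and the aryl ring seemed to return little energy, which placed the barrier well below that of a comparable biaryl of two six-membered rings but far above that of a ring with only hydrogens. For the start, the forecaster reasoned that the methyl pair held the rings strongly twisted, while modest conjugation and the open hydrogen edge stopped them short of perpendicular. The distant methoxy, ring methyl and diethylamino groups seemed unlikely to matter.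

The potential approximates ωB97M-V in def2-TZVPD. At the outset the twist of one ring against the other is about 60°, at the top 6°, at the finish about 60°. The guess for the twist at the start, 62°, lay about 2° too wide. The zero is the first minimum, with gas-phase electronic energy. The path crosses a saddle point 16.5 kcal/mol above the start. The path began from a single initial conformer. For the barrier the forecast was 11.0 kcal/mol, 5.5 kcal/mol too low.

Now the geometry. The torsion angle C7-C5-C10-C2 measures 172° at the top. On the edge where C7 faces C6, the closest contact at the top is N3···H6 at 2.00 Å. Where C8 passes C2, the nearest approach is H4···H1 at 1.93 Å. At the outset C5-C10 is 1.48 Å, at the top 1.51 Å, at the finish 1.48 Å. At the outset the angle C5-C10-C6 is 119°, at the top 116°, at the finish 119°. The end minus the start comes to 0.0 kcal/mol, and the two count as level.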